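A: We begin at the reactant end of the path, with the molecule `C[C:2]1=[CH:11][CH2:10][C:8](c2ccccc2Cl)=[CH:9][CH2:7]1`. Its core is a six-membered carbon ring.

B: What does that ring carry?

A: A methyl group on C2 and a chlorophenyl group on C8, with the chlorine ortho to the link between the two rings.

B: And how are the ring bonds drawn?

A: C11-C2 and C9-C8 are double. C10-C11, C10-C8, C2-C7 and C7-C9 are single. C10 and C7 are the two methylene carbons of the ring: C10 carries H10 and C7 carries H7. Between them lie C11 and C2 on one side, C8 and C9 on the other.

B: Write the whole step with its labels.

A: As drawn, it is `C[C:2]1=[CH:11][CH2:10][C:8](c2ccccc2Cl)=[CH:9][CH2:7]1>>C[c:2]1[cH:11][cH:10][c:8](-c2ccccc2Cl)[cH:9][cH:7]1.[H][H]`.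

B: What class of step is that?

A: The step drawn here, read from left to right, is a loss of dihydrogen from a cyclohexa-1,4-diene to an arene.

B: Which bonds to hydrogen are involved?

A: One forms and two break: H10-H7 forms, H10-C10 breaks, C7-H7 breaks. The products are `C[c:2]1[cH:11][cH:10][c:8](-c2ccccc2Cl)[cH:9][cH:7]1`, with the methyl group and the chlorophenyl group still on C2 and C8, and `[H][H]`, which holds H10 and H7.

B: Then we need numbers.

A: Energies come in now: energies are given in electronic energy at B3LYP-D3(BJ)/def2-SVP in the gas phase, unless something else is named, and a barrier is counted from the minimum at the reactant end of the path. By bond order is meant the Wiberg bond order in the IAO basis, by charge the IAO charge.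

B: How high is the barrier?

A: The calculation finds a 46.3 kcal/mol barrier in electronic energy above the minimum at the reactant end of the path at B3LYP-D3(BJ)/def2-SVP in the gas phase. Beside it stands a 50.4 kcal/mol barrier in electronic energy above the minimum at the reactant end of the path at ωB97M-V/def2-TZVP//B3LYP-D3(BJ)/def2-SVP in the gas phase.

B: Where does the transition state lie?

A: The transition state lies at 35% of the stretch of the path in which the bonds change. Judged by how far the bond changes have come, the transition state is central.

B: Do C7-H7 and H10-C10 change together or one after the other?

A: Along the path C7-H7 and H10-C10 change together. Along the path the bonds change in one stage.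

B: Which of those two is further along at the transition state?

A: At the transition state, C7-H7 and H10-C10 are about equally far along.

B: Where on the path does each of the three bonds reach half of its change?

A: H10-C10 reaches half of its change at 35% of the stretch of the path in which the bonds change, C7-H7 reaches half of its change at 35% of that stretch, and H10-H7 reaches half of its change at 39% of that stretch.

B: Take H10 and H7 now, with C10 and C7 beside them.

A: 50% into the stretch of the path in which the bonds change, the electronic energy at B3LYP-D3(BJ)/def2-SVP in the gas phase stands at 43.1 kcal/mol above the minimum at the reactant end of the path; H10-H7 is 0.89 Å long (bond order 0.66), H10-C10 is 1.66 Å long (0.26), C7-H7 is 1.67 Å long (0.25).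

B: Look once more at H10-H7 and at the two bonds to C10 and C7.

A: 96% into that stretch the energy stands at 22.8 kcal/mol; H10-H7 is 0.77 Å long (bond order 0.93), H10-C10 is 2.09 Å long (0.05), C7-H7 is 2.10 Å long (0.05). The point at 96% of that stretch is not the path's end: its energy stands 24.6 kcal/mol above the minimum at the product end of the path. The step has a reaction energy in electronic energy between the minima at the two ends of the path at B3LYP-D3(BJ)/def2-SVP in the gas phase that comes to -1.8 kcal/mol.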